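A sceptic asks what the drawing can tell, and the drawing comes first: `N1(c2ccc3CCN(CC(N[C@H]([C:3]#[CH:2])CC(O)=O)=O)Cc3c2)CCNCC1.[N-:1]=[N+:9]=[N:7]Cc1ccc(F)cc1>>C(c1ccc(cc1)F)[n:7]1[c:3]([cH:2][n:1][n:9]1)[C@H](CC(=O)O)NC(CN1CCc2c(C1)cc(cc2)N1CCNCC1)=O`.

On the alkyne, C2 is the terminal carbon and carries one hydrogen. C3 carries the substituent, a stereocentre bearing one hydrogen, an amide nitrogen and a methylene with the carboxylic acid on it. The remainder of the substrate, a tetrahydroisoquinoline with a piperazine ring on it, is bonded to none of the reacting atoms. On the azide, N7 carries the methylene of the fluorobenzyl group, N9 is the central nitrogen with the formal positive charge, and N1 is the terminal nitrogen with the formal negative charge.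

In kind, the step is a cycloaddition of an azide to a terminal alkyne that gives the 1,5-triazole.

The product shows C2-N1 and C3-N7 as new bonds, and a ring closes through C3, C2, N1, N9 and N7. The substituent stands on C3 and the fluorobenzyl group on N7, so C3-N7 joins the two substituted atoms. A drawing gives connections and no distances, and that leaves the real questions open. Behind both geometries and energies stands a neural network potential, OrbMol v2. The potential was built to copy ωB97M-V/def2-TZVPD. A small network trained on similar steps at the potential's target DFT level corrected geometries and energies alike.

How do the two new bonds compare in length at the transition state? In the calculation, C2-N1 in the transition state, 2.12 Å, and C3-N7, 2.15 Å, are about the same. For comparison, the product has C2-N1 measuring 1.36 Å at the path's end and C3-N7 measuring 1.35 Å at the end of the path.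

A length alone is only a distance, so what can be said of the bonding itself? Here the charges and the Wiberg bond orders were computed with GFN2-xTB. Of the bonds that form, the computation gives C2-N1 with a bond order of 0.29 at the saddle point and C3-N7 with a bond order of 0.24.

The left side of the drawing has a triple bond between C2 and C3, and the right side has a ring bond there. What does the saddle point have between those atoms? The optimised structure has C2-C3 with a bond order of 2.59. And what of the two bonds along the azide chain? The computed values are N7-N9 with a bond order of 1.48 and N9-N1 with a bond order of 2.06.

Which partner gives electrons to the other? The substrate has given up electron density at the saddle point, and the fluorobenzyl azide has taken up electron density at the transition state.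

How high does the barrier lie, and what is the energy of the whole step? Those questions call for the terms of the energies. Energies are gas-phase electronic energy, measured from the partners' complex. For this step the calculation finds an activation barrier of 21.4 kcal/mol. For the whole step there is an energy change of -71.8 kcal/mol between the minima at either end. The barrier is counted from one conformer and arrangement of the partners, and a lower one is not ruled out.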